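`C/[C:1](C1OCCO1)=[S+:2]\[O-:8].C[C:7]#[C:6]Br`

Start with the ring of atoms in which the bonds change. I count five: C1, S2, O8, C6 and C7. The step as drawn is `C/[C:1](C1OCCO1)=[S+:2]\[O-:8].C[C:7]#[C:6]Br>>C[C@:1]1(C2OCCO2)[S:2][O:8][C:6](Br)=[C:7]1C`. The step drawn here, read from left to right, is a 1,3-dipolar cycloaddition of a sulfine (a thiocarbonyl oxide) to an alkyne.

I read the left side. C1 carries a methyl group and a saturated ring with two oxygen atoms, and it is double-bonded to S2. S2 carries O8. S2 has a formal positive charge and O8 a formal negative charge. In the other partner, C6 carries the bromine and C7 carries a methyl group, with a triple bond between them.

Now the right side. C1 is joined to C7 and O8 is joined to C6, so a ring closes. Two bonds form, then: C1-C7 and O8-C6. C1-S2 drops to a single bond. C7-C6 is drawn as a double bond, with the bromine on C6. S2-O8 is drawn as a single bond on both sides, and the two formal charges are gone. S2 now has two single bonds, to C1 and O8. C1 has four different neighbours: the methyl carbon, a carbon of the saturated ring, S2 and C7. That makes C1 a stereocentre. The saturated ring is drawn the same on both sides. I commit to that reading of the structures.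

Three things stay open: where the transition state lies, how high the barrier is, and how the two new bonds move along the path. For those I need numbers. The level is B3LYP-D3(BJ)/def2-SVP in the gas phase and the energies are given in electronic energy, unless something else is named; a barrier is counted from the complex of the two partners. Bond orders are Wiberg bond orders in the IAO basis.

I look at C1-C7 and O8-C6. 24% into the stretch of the path in which the bonds change, the electronic energy at B3LYP-D3(BJ)/def2-SVP in the gas phase stands at 22.2 kcal/mol above the complex of the two partners; C1-C7 is 2.41 Å long (bond order 0.18), O8-C6 is 2.32 Å long (0.16).

Where does the transition state lie? The transition state comes at 37% of the stretch of the path in which the bonds change.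

How high is the barrier? The calculation finds a barrier of 24.2 kcal/mol in electronic energy above the complex of the two partners at B3LYP-D3(BJ)/def2-SVP in the gas phase. Next to that comes a barrier of 31.9 kcal/mol in electronic energy above the complex of the two partners at ωB97M-V/def2-TZVP//B3LYP-D3(BJ)/def2-SVP in the gas phase.

How far have the bond changes come at that point? Judged by how far the bond changes have come, the transition state is early.

Do C1-C7 and O8-C6 change together or one after the other? C1-C7 reaches half of its change at 49% of the stretch of the path in which the bonds change. O8-C6 reaches half of its change at 56% of that stretch.

And the shape of the path as a whole? The path runs in one stage.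

I go back to C1-C7 and O8-C6. 100% into the stretch of the path in which the bonds change, the electronic energy at B3LYP-D3(BJ)/def2-SVP in the gas phase stands at 32.5 kcal/mol below the complex of the two partners; C1-C7 is 1.63 Å long (bond order 0.92), O8-C6 is 1.40 Å long (1.03).

Note this: the point at 100% of that stretch is not the path's end: its energy stands 24.6 kcal/mol above the minimum at the product end of the path. The step carries a reaction energy of -57.1 kcal/mol in electronic energy between the minima at the two ends of the path at B3LYP-D3(BJ)/def2-SVP in the gas phase. Oxidised sulfur needs a larger basis than def2-SVP. With the geometries unchanged, a better level, ωB97M-V/def2-TZVP, gives this step a reaction energy of -49.5 kcal/mol.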